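Question: for the rearrangement `O[CH2:3][CH2:4]/[N:1]=[O+:8]\[CH2-:6]>>O[CH2:3][CH2:6][O:8][N:1]=[CH2:4]`, how does the computed barrier respond when the level of theory is changed on geometries found at a single level?

The bond C6-C3 forms and the bond C3-C4 breaks. These are the two connections that the drawn structures require to be made and unmade. In the reactant `O[CH2:3][CH2:4]/[N:1]=[O+:8]\[CH2-:6]` the carbon C3 carries the hydroxyl group and is joined to C4, which in turn is joined to N1. N1 is doubly bonded to O8, which bears the formal positive charge, and O8 holds the terminal methylene C6 with the formal negative charge. In the product `O[CH2:3][CH2:6][O:8][N:1]=[CH2:4]` the hydroxymethylene carbon C3 has left C4 and is attached to C6. The chain now runs from C3 through C6 and O8 to N1, the N1-O8 double bond has dropped to a single bond, and C4 has become a terminal methylene doubly bonded to N1. Neither formal charge is left in the product as drawn. At the saddle point the reacting atoms form a ring of five atoms: C3, C4, N1, O8 and C6.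

The saddle point and the minima on both sides of it were optimised at B3LYP-D3(BJ)/def2-SVP in the gas phase. Every other level is a single point on those geometries. Three things are open. What does the dispersion term do to the barrier? What does the step to each of the other two levels do to it? How high is the barrier at each level?

An energy needs its convention: barriers are counted from the minimum at the reactant end of the path; unless something else is named they are given in electronic energy, in the gas phase, at B3LYP-D3(BJ)/def2-SVP.

The dispersion term comes at the head of the list: at B3LYP-D3(BJ)/def2-SVP, in electronic energy, the D3(BJ) dispersion term moves the barrier, counted from the minimum at the reactant end of the path, by 0.9 kcal/mol, which counts as about the same. Next is the change of both functional and basis set: set against B3LYP-D3(BJ)/def2-SVP, M06-2X/def2-TZVP//B3LYP-D3(BJ)/def2-SVP moves the barrier, counted from the minimum at the reactant end of the path, by 0.6 kcal/mol, which counts as about the same, both in electronic energy in the gas phase. For the remaining level, set against B3LYP-D3(BJ)/def2-SVP, ωB97M-V/def2-TZVP//B3LYP-D3(BJ)/def2-SVP moves the barrier, counted from the minimum at the reactant end of the path, by 0.0 kcal/mol, which counts as about the same, both in electronic energy in the gas phase.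

Now the barriers themselves, in the same order of levels. At the geometry's own level the calculation finds a barrier of 35.1 kcal/mol in electronic energy above the minimum at the reactant end of the path at B3LYP-D3(BJ)/def2-SVP in the gas phase. With the dispersion term left out, the step has a barrier of 36.0 kcal/mol in electronic energy above the minimum at the reactant end of the path at B3LYP/def2-SVP//B3LYP-D3(BJ)/def2-SVP in the gas phase. The next single point yields a barrier of 35.7 kcal/mol in electronic energy above the minimum at the reactant end of the path at M06-2X/def2-TZVP//B3LYP-D3(BJ)/def2-SVP in the gas phase. The series closes with a barrier of 35.1 kcal/mol in electronic energy above the minimum at the reactant end of the path at ωB97M-V/def2-TZVP//B3LYP-D3(BJ)/def2-SVP in the gas phase.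

What do the same levels say of the energy between the two minima? The geometry's own level assigns the step a -41.4 kcal/mol reaction energy in electronic energy between the minima at the two ends of the path at B3LYP-D3(BJ)/def2-SVP in the gas phase. The computed value with the dispersion term left out is a -41.8 kcal/mol reaction energy in electronic energy between the minima at the two ends of the path at B3LYP/def2-SVP//B3LYP-D3(BJ)/def2-SVP in the gas phase. Then comes a -46.0 kcal/mol reaction energy in electronic energy between the minima at the two ends of the path at M06-2X/def2-TZVP//B3LYP-D3(BJ)/def2-SVP in the gas phase. The fourth level returns a -46.4 kcal/mol reaction energy in electronic energy between the minima at the two ends of the path at ωB97M-V/def2-TZVP//B3LYP-D3(BJ)/def2-SVP in the gas phase.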